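The bonds that form and break belong to the following step. `[Rh+2:2]<-1<-2<-3<-4([O:5]C(=[O:6])C(C)(C)C)(<-[cH]5[cH]1[cH-]4[cH]3[cH]25)<-[n:1]1c2c(c(C(Nc3ncccc3)=O)cc1-c1[cH:3]ccs1)cnn2C(C)C>>[Rh+2:2]<-1<-2<-3<-4<-5(<-[cH]6[cH]5[cH-]2[cH]3[cH]46)(<-[O:5]=C([OH:6])C(C)(C)C)[c:3]2c(scc2)-c2cc(c3c(n(nc3)C(C)C)[n:1]12)C(Nc1ncccc1)=O` By the drawing, Rh2-C3 and H3-O6 form, and C3-H3 breaks. The step is a metalation of an aromatic carbon by rhodium, with the proton passed to a bound carboxylate. The ligands of Rh2 at the start include cyclopentadienyl and pivalate. The geometries and energies stem from OrbMol v2 (a neural network potential).

The cyclopentadienyl ring sits on Rh2 through all its carbons at both ends of the step. N1 also sits on Rh2, as the nitrogen of a pyridine ring fused to a pyrazole. The carbon next to N1 carries a thiophene, attached through the thiophene carbon beside sulfur. C3 is the neighbouring thiophene carbon, and H3 is the hydrogen on it. At the start C3 is within reach of Rh2, a contact that is not drawn. An amide on the pyridine ring carries a pyridyl group, and a pyrazole nitrogen carries an isopropyl group; the drawing places both outside the change. At the start, O5 is joined to Rh2 as a carboxylate oxygen. At the end, it lends electrons to Rh2 as the carbonyl oxygen of an acid, and a five-membered ring runs through Rh2, N1 and C3.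

The drawing leaves several matters open. How far along is the new metal-carbon bond at the transition state, and how is H3 shared between C3 and O6? Does H3 travel in a straight line? Has the new ring taken its final bite by the transition state? Does the metal keep hold of O5 and N1 throughout?

Rh2-C3 passes from 2.46 Å through 2.18 Å in the transition state to 2.01 Å. In the first minimum C3-H3 is 1.08 Å, at the saddle point 1.28 Å. H3-O6 runs from 1.35 Å in the transition state to 0.98 Å in the second minimum. The angle C3-H3-O6 measures 172° at the saddle point. The angle N1-Rh2-C3 is 79° at the saddle point and 79° in the second minimum, and at the transition state the angle O5-Rh2-C3 comes to 98°. Rh2-O5 reads 2.07 Å at the saddle, against 2.03 Å in the first minimum and 2.14 Å in the second minimum. In the first minimum Rh2-N1 is 2.13 Å, at the saddle point 2.16 Å, in the second minimum 2.13 Å.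

The energies rest on one further correction. OrbMol v2 approximates ωB97M-V/def2-TZVPD; a small network trained at this level on similar steps corrected the electronic energies. Electronic energies include no zero-point energy, and a hydrogen moves in this step. Energies are gas-phase electronic energy, measured from the first minimum. The path requires a climb of 10.2 kcal/mol to the saddle point. The path started from one starting conformer. Counted from the start, the final form is 10.3 kcal/mol lower. The second minimum faces a barrier of 20.5 kcal/mol for the way back.

Two conditions frame these numbers. The start is the form with one arm of the carboxylate free, and the cost of reaching it from the chelate is not counted. The system is a cation with one charge, computed without a counterion. Just this one step of the cycle was calculated.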